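Look at what hangs on the reacting atoms of `C[C@H:5](C1CC1)/[CH:2]=[CH:4]\[CH:3]=[CH2:7]`. C5 is a saturated carbon carrying a methyl group, a cyclopropyl ring and the hydrogen H5, and it is attached to C2 at one end of a diene chain running through C4 and C3 to the terminal methylene C7. In going to `C/[C:5](C1CC1)=[CH:2]/[CH:4]=[CH:3]\[CH3:7]`, H5-C5 breaks and H5-C7 forms. C5-C2 rises to a double bond and C4-C3 rises to a double bond. C2-C4 drops to a single bond and C3-C7 drops to a single bond.

The forecaster reasoned that the methyl and cyclopropyl groups on C5 should weaken the bond to H5 and steady whatever radical or cationic character might build up there. It expected a climb somewhat below that of a diene without such groups. For the reaction energy, the forecaster argued that the product's more substituted double bonds, one of them next to the cyclopropyl ring, should make it the more stable side. It thought that the cis arrangement of the new inner double bond would take a little of that back.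

Now for the energies: the level is ωB97M-V/def2-TZVP//B3LYP-D3(BJ)/def2-SVP in the gas phase and the energies are given in electronic energy, unless something else is named; a barrier is counted from the reactant at its lowest located minimum. On that footing the saddle point stands for a barrier of 38.1 kcal/mol in electronic energy above the reactant at its lowest located minimum at ωB97M-V/def2-TZVP//B3LYP-D3(BJ)/def2-SVP in the gas phase. On the height of the climb, the blind forecast of 33.0 kcal/mol for the barrier in electronic energy above the reactant at its lowest located minimum at ωB97M-V/def2-TZVP//B3LYP-D3(BJ)/def2-SVP in the gas phase was 5.1 kcal/mol too low. The blind forecast of -5.0 kcal/mol for the reaction energy in electronic energy between the separate, relaxed molecules of the two sides at ωB97M-V/def2-TZVP//B3LYP-D3(BJ)/def2-SVP in the gas phase was 2.2 kcal/mol too low.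

The same saddle point can be quoted in other kinds of energy. As a start, going from electronic energy to electronic energy with zero-point energy at B3LYP-D3(BJ)/def2-SVP in the gas phase lowers the barrier, counted from the reactant at its lowest located minimum, by 3.0 kcal/mol. Going from electronic energy to enthalpy at B3LYP-D3(BJ)/def2-SVP in the gas phase lowers the barrier, counted from the reactant at its lowest located minimum, by 3.7 kcal/mol. The free energy of activation is the difference in free energy between the saddle point and the starting material, the quantity that goes into a rate. With the harmonic treatment the calculation gives a barrier of 37.0 kcal/mol in free energy (harmonic, 1 atm) above the reactant at its lowest located minimum at ωB97M-V/def2-TZVP//B3LYP-D3(BJ)/def2-SVP in the gas phase. Treating the soft vibrations differently and changing the standard state leaves a barrier of 36.2 kcal/mol in free energy (low modes after Grimme, 1 M) above the reactant at its lowest located minimum at ωB97M-V/def2-TZVP//B3LYP-D3(BJ)/def2-SVP in the gas phase.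

There remains the question of where the count begins. Following the path back from the saddle point ends in a minimum of its own, and from there one finds a barrier of 35.5 kcal/mol in electronic energy above the minimum at the reactant end of the path at ωB97M-V/def2-TZVP//B3LYP-D3(BJ)/def2-SVP in the gas phase.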